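How high is the barrier of this step, and how far does that number differ from one level of theory to another?

Let us start with the drawing, before any energy: `C/[N:8]=[N+:7](\C)[N-:9]c1ccc(F)cc1.Cl[C:3]#[CH:4]>>C[N:8]1[N:7](C)[N:9](c2ccc(F)cc2)[CH:4]=[C:3]1Cl`. In the left-hand molecule, three nitrogens stand in a row. N8 at one end carries a methyl group, and N7 in the middle carries a second methyl group and the formal plus charge. N9 at the other end carries the formal minus charge and the para-fluorophenyl ring. In the small partner, C3 carries the chlorine atom and C4 carries the hydrogen.

Now read across the arrow. Two bonds form, N8-C3 and N9-C4. N8-N7 drops to a single bond, and C3-C4, drawn triple on the left, is drawn double on the right. The product has a five-membered ring of N8, N7, N9, C4 and C3, with chlorine on C3 and the fluorophenyl ring on N9.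

The step drawn here, read from left to right, is a 1,3-dipolar cycloaddition of an azimine to an alkyne.

At the saddle point the reacting atoms form a ring of five atoms. That saddle point and the minima on both sides were optimised at B3LYP-D3(BJ)/def2-SVP, and each other level here is a single point on those structures. So two questions are open. How high is the barrier at the level of the optimisation? And what do the other levels give?

One convention comes first: barriers are counted from the separated molecules; unless something else is named they are given in electronic energy, in the gas phase, at B3LYP-D3(BJ)/def2-SVP. For the level of the optimisation, the climb to the saddle point comes out as an 11.8 kcal/mol barrier in electronic energy above the separated molecules at B3LYP-D3(BJ)/def2-SVP in the gas phase. A single point on those structures brings a 19.6 kcal/mol barrier in electronic energy above the separated molecules at B3LYP/6-31G(d)//B3LYP-D3(BJ)/def2-SVP in the gas phase. The second single point brings a 14.5 kcal/mol barrier in electronic energy above the separated molecules at PBE0-D3(BJ)/def2-TZVP//B3LYP-D3(BJ)/def2-SVP in the gas phase.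

What about the far end of the step, where the ring stands finished? The level of the optimisation has a reaction energy in electronic energy between the separate, relaxed molecules of the two sides at B3LYP-D3(BJ)/def2-SVP in the gas phase that comes to -60.3 kcal/mol. The first single point has a reaction energy in electronic energy between the separate, relaxed molecules of the two sides at B3LYP/6-31G(d)//B3LYP-D3(BJ)/def2-SVP in the gas phase that comes to -52.8 kcal/mol. The second has a reaction energy in electronic energy between the separate, relaxed molecules of the two sides at PBE0-D3(BJ)/def2-TZVP//B3LYP-D3(BJ)/def2-SVP in the gas phase that comes to -61.8 kcal/mol.

Back to the barrier, then: how many kilocalories separate each single point from the optimisation level? We take them in the same order. Set against B3LYP-D3(BJ)/def2-SVP, B3LYP/6-31G(d)//B3LYP-D3(BJ)/def2-SVP raises the barrier, counted from the separated molecules, by 7.8 kcal/mol, both in electronic energy in the gas phase. Then, for the remaining level, set against B3LYP-D3(BJ)/def2-SVP, PBE0-D3(BJ)/def2-TZVP//B3LYP-D3(BJ)/def2-SVP raises the barrier, counted from the separated molecules, by 2.7 kcal/mol, both in electronic energy in the gas phase.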